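In `O=[N+]([O-])c1ccc([C:2](=[S:8])[O:4][c:9]2ccccc2)cc1>>O=[N+]([O-])c1ccc([C:2]([S:8][c:9]2ccccc2)=[O:4])cc1`, the bond C9-S8 has to form and the bond C9-O4 has to break. The step drawn here, read from left to right, is a 1,3 shift of an aryl group from oxygen to sulfur in O-aryl thiono compounds.

What surrounds the reacting atoms? C9 is a ring carbon of the unsubstituted phenyl group, and in the reactant it is bonded to O4. O4 and S8 are both bonded to C2, so C9 moves between two atoms joined through C2. The drawing also asks for a change at C2: O4-C2 rises to a double bond and C2-S8 drops to a single bond. C2 carries a second benzene ring, with a nitro group on the ring carbon opposite C2.

How far does C9 stand from O4 and S8 at the saddle point? The optimised structure has 2.31 Å for C9-S8 and 1.89 Å for C9-O4 at the transition state. The ends of the path have C9-O4 at 1.39 Å at the reactant end of the path and C9-S8 at 1.78 Å at the product end of the path. The saddle point has a single imaginary frequency of 573i cm-1. Which motion makes up this mode? Of the stretching of the two forming and breaking bonds in the imaginary mode, C9-O4 makes up 73%.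

To follow the bonds, note that by bond order is meant the Wiberg bond order in the IAO basis, by charge the IAO charge, at B3LYP-D3(BJ)/def2-SVP. How far has each of the two bonds come? C9-S8 has made 51% of its change in bond order at the transition state, and C9-O4 has made 56% of its change in bond order. At C2, the same structure has O4-C2 with a bond order of 1.46 and C2-S8 with a bond order of 1.36.

Where between reactant and product does this structure lie? The saddle point is central, and the path has a single stage.

Which end of the O4, C2, S8 chain takes up electrons as C9 moves? O4 goes from -0.28 e on O4 at the reactant end of the path to -0.37 e on O4 at the transition state. S8 goes from -0.12 e on S8 at the reactant end of the path to -0.04 e on S8 at the transition state.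

How high is the climb? What follows is electronic energy at ωB97M-V/def2-TZVP on geometries from B3LYP-D3(BJ)/def2-SVP in the gas phase, with each barrier counted from the reactant at its lowest located minimum, wherever nothing else is named. The calculation gives a barrier of 44.1 kcal/mol at ωB97M-V/def2-TZVP//B3LYP-D3(BJ)/def2-SVP in the gas phase, in electronic energy, above the reactant at its lowest located minimum.

Does a continuum of acetonitrile change this? The barrier, counted from the reactant at its lowest located minimum, moves by 0.1 kcal/mol on the way from the gas phase into the SMD (solvation model based on density) continuum model of acetonitrile, at B3LYP-D3(BJ)/def2-SVP, in electronic energy: the two values count as about the same.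

Where does the step end? It closes with a -10.8 kcal/mol reaction energy at ωB97M-V/def2-TZVP//B3LYP-D3(BJ)/def2-SVP in the gas phase, in electronic energy, between the reactant and the product, each at its lowest located minimum.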